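`CC(C)[S:3][O:4][CH2:5][C:1]#[C:8]c1ccc(C#N)cc1`

Question: how high is the barrier of this rearrangement at each of four levels of theory, when all of them use the same optimised structures?

In the reactant, S3 carries an isopropyl group and is bonded to O4. O4 is bonded to the methylene carbon C5, and C5 to the alkyne carbon C1. The other alkyne carbon, C8, bears a benzene ring with a cyano group in the para position. The step as drawn is `CC(C)[S:3][O:4][CH2:5][C:1]#[C:8]c1ccc(C#N)cc1>>CC(C)[S@:3](=[O:4])[C:8](c1ccc(C#N)cc1)=[C:1]=[CH2:5]`.

The step drawn here, read from left to right, is a [2,3]-sigmatropic rearrangement of a propargylic sulfenate to an allenyl sulfoxide.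

C8-S3 forms and C5-O4 breaks. C1-C5 rises to a double bond, O4-S3 rises to a double bond, and the triple bond C8-C1 becomes a double bond. At the saddle point, S3, O4, C5, C1 and C8 form a ring of five atoms. The saddle point and the minima on both sides were optimised at B3LYP-D3(BJ)/def2-SVP, and every other level is a single point on those geometries.

How high is the barrier at each level? What is the reaction energy at each? By how much does each barrier differ from the one at the geometry's own level?

For the energies, what follows is electronic energy at B3LYP-D3(BJ)/def2-SVP in the gas phase, with each barrier counted from the reactant at its lowest located minimum, wherever nothing else is named. The geometry's own level gives a barrier that comes to 20.7 kcal/mol above the reactant at its lowest located minimum, in electronic energy at B3LYP-D3(BJ)/def2-SVP in the gas phase. The first single point brings a barrier that comes to 23.9 kcal/mol above the reactant at its lowest located minimum, in electronic energy at B3LYP/6-31G(d)//B3LYP-D3(BJ)/def2-SVP in the gas phase. Next comes a barrier that comes to 24.8 kcal/mol above the reactant at its lowest located minimum, in electronic energy at M06-2X/6-311+G(d,p)//B3LYP-D3(BJ)/def2-SVP in the gas phase. The third single point yields a barrier that comes to 14.7 kcal/mol above the reactant at its lowest located minimum, in electronic energy at PBE0-D3(BJ)/def2-TZVP//B3LYP-D3(BJ)/def2-SVP in the gas phase.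

Now the two ends of the path. The geometry's own level yields a reaction energy that comes to 5.7 kcal/mol between the reactant and the product, each at its lowest located minimum, in electronic energy at B3LYP-D3(BJ)/def2-SVP in the gas phase. The first single point brings a reaction energy that comes to 8.0 kcal/mol between the reactant and the product, each at its lowest located minimum, in electronic energy at B3LYP/6-31G(d)//B3LYP-D3(BJ)/def2-SVP in the gas phase. Next comes a reaction energy that comes to 8.3 kcal/mol between the reactant and the product, each at its lowest located minimum, in electronic energy at M06-2X/6-311+G(d,p)//B3LYP-D3(BJ)/def2-SVP in the gas phase. The third single point yields a reaction energy that comes to -6.4 kcal/mol between the reactant and the product, each at its lowest located minimum, in electronic energy at PBE0-D3(BJ)/def2-TZVP//B3LYP-D3(BJ)/def2-SVP in the gas phase.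

Now each barrier is set against the one at the geometry's own level, in the same sequence. For the first single point, going from B3LYP-D3(BJ)/def2-SVP to B3LYP/6-31G(d)//B3LYP-D3(BJ)/def2-SVP, in electronic energy in the gas phase, raises the barrier, counted from the reactant at its lowest located minimum, by 3.2 kcal/mol. For the second, going from B3LYP-D3(BJ)/def2-SVP to M06-2X/6-311+G(d,p)//B3LYP-D3(BJ)/def2-SVP, in electronic energy in the gas phase, raises the barrier, counted from the reactant at its lowest located minimum, by 4.1 kcal/mol. For the third, going from B3LYP-D3(BJ)/def2-SVP to PBE0-D3(BJ)/def2-TZVP//B3LYP-D3(BJ)/def2-SVP, in electronic energy in the gas phase, lowers the barrier, counted from the reactant at its lowest located minimum, by 6.0 kcal/mol. Outside that comparison, ωB97M-V/def2-TZVP, which benchmarks usually find more accurate, gives this step a barrier of 19.9 kcal/mol and a reaction energy of -2.4 kcal/mol on the same geometries. Whether the step is uphill or downhill therefore depends on the level. By experiment this kind of rearrangement runs downhill, even where a calculation makes it uphill: in solution, propargylic sulfenates as a rule turn wholly into the allenyl sulfoxides.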